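Which bonds must be made and broken in `c1cc([C:9](/[CH:2]=[CH:5]\[CH:6]=[CH2:8])=[O:1])ccn1>>c1cc([C:9]2=[CH:2][CH:5]=[CH:6][CH2:8][O:1]2)ccn1`, and what barrier does this step have?

As drawn, from left to right, this step is a 6 pi electrocyclic ring closure.

The one bond to be made is C8-O1, between the methylene carbon C8 and the carbonyl oxygen O1. No bond has to be broken outright; five others change their order. C8-C6, C5-C2 and C9-O1 each drop to a single bond. C6-C5 and C2-C9 each rise to a double bond.

The reactant is an open-chain dienone with no formal charge. Its carbonyl carbon C9 bears O1, the chain atom C2 and a pyridine ring, attached through the ring carbon opposite the ring nitrogen. The chain runs from C2 through C5 and C6 to C8. C2, C5 and C6 each bear one hydrogen, and C8 bears two. As drawn, C9 and C6 stand cis across the double bond between C2 and C5. The six labelled atoms form an unbranched line, O1, C9, C2, C5, C6, C8, with double and single bonds alternating along it. O1 and C8 are the two ends of this line, and they are the two atoms of the new bond. The pyridine ring at C9 is the one group on the reacting atoms beyond hydrogen. None of its atoms carries a label, and none of its bonds changes.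

The product has a new six-membered ring of five carbons and one oxygen. O1 is now an ether oxygen between C9 and C8, C8 is a saturated methylene carbon, and C9 keeps the pyridine ring.

In this class one molecule passes through the saddle point; level, geometries and harmonic frequencies: B3LYP-D3(BJ)/def2-SVP; an ideal gas, 298.15 K, 1 atm; barriers count from the reactant at its lowest located minimum.

The Gibbs free energy of activation is the electronic barrier plus the changes in zero-point energy and thermal enthalpy, plus the entropy term, which is minus the temperature times the change in entropy.

This reaction's barrier: 20.8 kcal/mol in electronic energy, 22.3 kcal/mol in free energy; the correction is +1.5 kcal/mol.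

One molecule keeps its translation and nearly all its rotation: the entropy term alone comes to +2.4 kcal/mol.

Four in five of 173 counted reactions of the class show a correction from 0.0 kcal/mol to +1.3 kcal/mol, median +0.8 kcal/mol; here it lies over that range.

A margin of 0.8 kcal/mol around the electronic barrier plus 0.8 kcal/mol took in at least four in five of these reactions: keep it for a further reaction.

Here: 20.8 kcal/mol plus 0.8 kcal/mol makes 21.6 kcal/mol, against 22.3 kcal/mol computed: 0.7 kcal/mol apart, inside the margin; the margin is the longer of that range's two sides from the median, so a reaction beyond the end nearer the median can still lie inside it.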